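Let's begin with the drawing, before any energy comes into it. Look at `C1CC1[N+:1](=[CH2:4])[O-:5].N#CC[CH:9]=[CH2:7]>>N#CC[C@H:9]1[O:5][N:1](C2CC2)[CH2:4][CH2:7]1`. On the nitrone side, N1 carries the group that varies, C4 is a methylene end, and O5 bears the negative charge. On the other side, C7 is the terminal methylene of the alkene, and C9 bears the cyanomethyl arm with its cyano group. That alkene partner, `C=CCC#N`, stays the same in all five cases.

What happens in every member? C4-C7 and O5-C9 form, and these are the two new bonds. C4-N1 drops to a single bond, and C7-C9 drops to a single bond. The reacting atoms N1, C4, C7, C9 and O5 form a ring of five atoms.

So what differs? You change the group on N1, and N1 is itself one of those five ring atoms. You have `C=[N+]([O-])C1CC1` with cyclopropyl, `C=[N+]([O-])CC(=O)OC` with (methoxycarbonyl)methyl, `C=CC[N+](=C)[O-]` with allyl, `C=[N+]([O-])CC` with ethyl and `C=[N+]([O-])c1ccccc1` with phenyl.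

How should you sort them? Go by the carbon bonded to N1. In ethyl, allyl and (methoxycarbonyl)methyl, that carbon is a methylene. The next carbon along is a methyl carbon in ethyl, a carbon of a double bond in allyl, and the carbonyl carbon of an ester group in (methoxycarbonyl)methyl. In cyclopropyl, the carbon on N1 belongs to a three-membered ring. In phenyl, it belongs to a six-membered benzene ring, so the unsaturated ring is attached directly to N1.

What would you forecast from these drawings alone? Here is what the forecaster reasoned. It reasoned that the nitrone would react mainly through its filled frontier orbital. The forecaster thought that a releasing group on N1 that does not conjugate should raise that orbital and bring the barrier down. It judged that a withdrawing or conjugating group should push the barrier up.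

The forecaster expected the lowest barrier for ethyl as the simplest alkyl donor. Cyclopropyl should sit just above ethyl, since its bent bonds might release a bit more but it should need more room near N1. The forecaster thought that the unsaturation in allyl would draw away a little density and place it above the saturated groups. The ester one carbon from N1 should deplete the nitrone and put (methoxycarbonyl)methyl higher still. Phenyl was expected to have the highest barrier because its conjugation should stabilise the reactant and be partly surrendered at the transition state.

Now for the calculation, with one convention before the numbers: energies are given in electronic energy at ωB97M-V/def2-TZVP//B3LYP-D3(BJ)/def2-SVP in the gas phase, unless something else is named, and a barrier is counted from the separated molecules. The members are compared by their endo transition states, and the exo ones are left out.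

On the sequence of the five barriers, the blind forecast that the barriers would rise in the order the ethyl member, the cyclopropyl member, the allyl member, the (methoxycarbonyl)methyl member and the phenyl member does not hold: in rising order of the barrier in electronic energy above the separated molecules at ωB97M-V/def2-TZVP//B3LYP-D3(BJ)/def2-SVP in the gas phase: the phenyl member, 8.8 kcal/mol, and the (methoxycarbonyl)methyl member, 9.0 kcal/mol, and the allyl member, 9.6 kcal/mol, about the same; the ethyl member, 11.4 kcal/mol; the cyclopropyl member, 13.9 kcal/mol.

How wide is the spread? The calculation puts it at a range of 5.1 kcal/mol between the lowest and the highest value of the barrier in electronic energy above the separated molecules at ωB97M-V/def2-TZVP//B3LYP-D3(BJ)/def2-SVP in the gas phase in the series. Beside it stands a range of 6.4 kcal/mol between the lowest and the highest value of the barrier in electronic energy above the separated molecules at B3LYP-D3(BJ)/def2-SVP in the gas phase in the series.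

Now take the reaction energies, one product at a time. Forming `N#CC[C@@H]1CCN(C2CC2)O1` carries a reaction energy of -37.2 kcal/mol in electronic energy between the separate, relaxed molecules of the two sides at ωB97M-V/def2-TZVP//B3LYP-D3(BJ)/def2-SVP in the gas phase for the cyclopropyl member. The ring closure to `COC(=O)CN1CC[C@@H](CC#N)O1` comes with a reaction energy of -39.9 kcal/mol in electronic energy between the separate, relaxed molecules of the two sides at ωB97M-V/def2-TZVP//B3LYP-D3(BJ)/def2-SVP in the gas phase for the (methoxycarbonyl)methyl member. Next stands a reaction energy of -39.0 kcal/mol in electronic energy between the separate, relaxed molecules of the two sides at ωB97M-V/def2-TZVP//B3LYP-D3(BJ)/def2-SVP in the gas phase for the allyl member, with `C=CCN1CC[C@H](CC#N)O1` as the product. The ring `CCN1CC[C@@H](CC#N)O1` arrives with a reaction energy of -36.4 kcal/mol in electronic energy between the separate, relaxed molecules of the two sides at ωB97M-V/def2-TZVP//B3LYP-D3(BJ)/def2-SVP in the gas phase for the ethyl member. For `N#CC[C@H]1CCN(c2ccccc2)O1` the figure is a reaction energy of -40.4 kcal/mol in electronic energy between the separate, relaxed molecules of the two sides at ωB97M-V/def2-TZVP//B3LYP-D3(BJ)/def2-SVP in the gas phase for the phenyl member.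

Does the reaction energy go along with the barrier here?

Among the five members, in every pair that differs in both, the lower barrier in electronic energy above the separated molecules at ωB97M-V/def2-TZVP//B3LYP-D3(BJ)/def2-SVP in the gas phase goes with the lower reaction energy between the separate, relaxed molecules of the two sides; in one further pair the barrier differs though the reaction energy does not.

Now look at the saddle points themselves. Where on the path do they sit? The transition state is early in all five members.

What about the distances across the two new bonds? Start with the bond to oxygen: in rising order of the length of O5-C9 at the transition state: the cyclopropyl member, 2.12 Å, and the ethyl member, 2.13 Å, and the (methoxycarbonyl)methyl member, 2.14 Å, and the allyl member, 2.14 Å, about the same; the phenyl member, 2.19 Å. Turning to the carbon-carbon bond, the calculation has C4-C7 measuring 2.13 Å at the transition state of the cyclopropyl member, C4-C7 measuring 2.11 Å at the transition state of the (methoxycarbonyl)methyl member and C4-C7 measuring 2.13 Å at the transition state of the allyl member. The remaining two give C4-C7 measuring 2.14 Å at the transition state of the ethyl member and C4-C7 measuring 2.14 Å at the transition state of the phenyl member.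

How far have the new bonds come in bond order? One more convention: bond orders are Wiberg bond orders in the IAO basis, at B3LYP-D3(BJ)/def2-SVP. Compare the two members that have a ring on N1. C4-C7 has covered 44% of the way to its product bond order at the transition state of the cyclopropyl member, and O5-C9 has covered 36% of the way to its product bond order. C4-C7 has covered 42% of the way to its product bond order at the transition state of the phenyl member, and O5-C9 has covered 33% of the way to its product bond order.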